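How high is the barrier in this molecule? Let us look at the drawing first and come to that figure afterwards. Here is the structure: `Oc1ccc2oc(-c3ccccc3)cc2c1[CH2:5][N:2]1[CH2:1][CH2:3][CH:8]([N:4]2CCCCC2)[CH2:6][CH2:7]1`. A neural network potential named OrbMol v2 provided both geometries and energies. Begin at the benzofuran, which carries a phenyl group on its furan ring and a hydroxyl group on its benzene ring. On the carbon beside the hydroxyl carbon sits C5, a methylene link, and C5 leads to N2 of a piperidine ring. Walk around that ring and you pass N2, C1, C3, C8, C6 and C7 before you reach N2 again. Across from N2, C8 bears N4, the nitrogen of a second piperidine ring, and that ring hangs from the first by this single bond. The motion is a piperidine ring passing out of its chair. The chain to follow is C7-C6-C8-C3-C1-N2, which takes in every atom of the ring, with the benzofuran arm at one end of the chain and the second piperidine in its middle.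

The drawing leaves several things open. How do the arms at N2 and C8 stand at the start? Must that starting chair be the lowest of the ring's chairs? What shape does the ring reach at the end? How does the geometry at N2 behave along the path, and how deep is the ring's fold at each point?

Take them in turn. In the chair, N4 on C8 is axial and C5 on N2 is equatorial. A chair with an axial group need not be the lower of the ring's two chairs. The ring starts as a chair and finishes as a boat-like form. The sum of the three bond angles at N2 goes from about 335° in the chair to 349° in the transition structure and to about 340° in the boat-like form. At the transition state the ring's puckering amplitude comes to 0.64 Å; it is 0.60 Å in the chair and 0.72 Å in the boat-like form.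

The potential mimics ωB97M-V in def2-TZVPD. With the shapes in hand, we can turn to the energies. Gas-phase electronic energy is meant, counted from the starting minimum, where nothing else is named. The ring's passage through the saddle point has a 10.9 kcal/mol barrier in electronic energy. One initial conformer lies behind the barrier. Thermal terms then give 11.4 kcal/mol as the free energy of activation at 298 K (low modes after Grimme). The end lies 6.6 kcal/mol above the start in electronic energy. The free energy of the step at 298 K comes to 7.8 kcal/mol. The boat-like form faces a barrier of 4.3 kcal/mol in electronic energy for the way back. Other ways out of this chair, and the other chair, were not computed.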